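What could the forecaster see, and what not? It had the two drawn molecules, the drawn product, the list of bonds that change, and the method that would be applied. It had no energy, no length and no bond order. The reaction as drawn is `C[CH:5]=[CH2:7].[H]/[N:9]=[NH+:1]/[O-:3]>>C[CH:5]1[O:3][NH:1][NH:9][CH2:7]1`. To fix the names, partner A is `[H]/[N:9]=[NH+:1]/[O-:3]`, which bears N1, O3 and N9, and partner B is `[CH2:7]=[CH:5]C`, which bears C5 and C7. In partner A the middle nitrogen N1 carries the formal positive charge and O3 the formal negative one, with N9 at the other end of the three-atom chain. In partner B the methyl group stands on C5, and C7 is the methylene end. The product is a saturated ring of five atoms. To reach it, C7-N9 forms and C5-O3 forms, and nothing in the drawing is cleaved.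

From this alone the forecaster reasoned toward a barrier. It reasoned that the cost would lie in giving up pi bonding and in bending both molecules, since no bond has to break. The forecaster thought partner A a rather poor reagent of its kind, with electronegative atoms at both ends and an oxygen end that would be reluctant to bond. It expected the two hydrogens on the nitrogens to make partner A less stable and therefore more reactive. The barrier should then land in the middle range for additions of this sort to a simple alkene.

On the lengths, the forecaster judged the nitrogen end to be the better bond former, and it expected the open methylene end C7 to come in close. The oxygen end was expected to stay further out, and the forecaster argued that the methyl group on C5 would push that contact outward. Both contacts should still be long against their final single-bond values. The alkene carbons were expected to be only partly pyramidal, so the forecaster concluded that the saddle point would sit midway along the path.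

What has to be known before any of this can be weighed? One thing is whether the saddle point is a proper one. The optimised structure has the reacting atoms in a ring of five, with a single imaginary frequency of 492i cm-1, and along the path the bonds change in one stage.

How long is the carbon-nitrogen contact there? The calculation finds a C7-N9 distance of 2.01 Å at the transition state, against a C7-N9 distance of 1.46 Å at the product end of the path. On that length, the blind forecast of 2.12 Å for C7-N9 at the transition state came out 0.11 Å too long, which counts as a hit.

And the carbon-oxygen contact? At the same point the geometry shows a C5-O3 distance of 2.02 Å, to be set beside a C5-O3 distance of 1.45 Å at the product end of the path. The blind forecast of 2.30 Å for C5-O3 at the transition state came out 0.28 Å too long.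

How high is the climb? A convention is needed here: what follows is electronic energy at ωB97M-V/def2-TZVP on geometries from B3LYP-D3(BJ)/def2-SVP in the gas phase wherever nothing else is named, with each barrier counted from the separated molecules. At the level of the geometry itself, the saddle point means a 16.7 kcal/mol barrier in electronic energy above the separated molecules at B3LYP-D3(BJ)/def2-SVP in the gas phase. Where does that figure come from? Splitting it into parts shows that the 18.0 kcal/mol of electronic energy to distort partner A, the 10.8 kcal/mol of electronic energy to distort partner B and the electronic interaction energy of -12.1 kcal/mol between them add up to the barrier of 16.7 kcal/mol in electronic energy above the separated molecules at B3LYP-D3(BJ)/def2-SVP in the gas phase. The single-point energy then yields a 22.0 kcal/mol barrier in electronic energy above the separated molecules at ωB97M-V/def2-TZVP//B3LYP-D3(BJ)/def2-SVP in the gas phase. Regarding this height, the blind forecast of 16.0 kcal/mol for the barrier in electronic energy above the separated molecules at ωB97M-V/def2-TZVP//B3LYP-D3(BJ)/def2-SVP in the gas phase came out 6.0 kcal/mol too low.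

How far along the path does the saddle point stand? A length cannot say that by itself, and a measure of bonding is required: by bond order is meant the Wiberg bond order in the IAO basis, by charge the IAO charge, at B3LYP-D3(BJ)/def2-SVP. By this measure C7-N9 stands at 49% of its change in bond order at the transition state, and C5-O3 stands at 43% of its change in bond order. For the pair, on average the two forming bonds stand at 46% of their change in bond order. The bonds that give up order can be asked too: the structure has C5-C7 with a bond order of 1.43, N1-N9 with a bond order of 1.30 and N1-O3 with a bond order of 1.24. As to the place of the saddle point, the blind forecast that the transition state would be central holds: this is a central transition state.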